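Notes for later, starting from the drawing: `[CH:3]#[N+:5][NH-:2].C/[CH:4]=[N:6]/c1ccccc1>>C[C@@H:4]1[NH:2][N:5]=[CH:3][N:6]1c1ccccc1`. On the left partner, C3 carries one hydrogen and is triply bonded to N5. N5 bears the formal plus charge and links C3 to N2, and N2 bears one hydrogen and the formal minus charge. So C3, N5 and N2 make an open chain of three atoms with a hydrogen on each end atom. On the right partner, C4 carries the methyl group and one hydrogen and is doubly bonded to N6. N6 carries the phenyl ring directly. The step drawn here, read from left to right, is a 1,3-dipolar cycloaddition of a nitrile imine to an imine.

Reading the labels across the arrow: C3 joins N6 and N2 joins C4, so C3, N5, N2, C4 and N6 close into a five-membered ring. Two bonds form, C3-N6 and N2-C4. N6-C4 drops to a single bond. C3-N5 is triple on the left of the drawing and double on the right. In the ring, C3 and N2 each keep their hydrogen, C4 keeps the methyl group and its hydrogen, and N6 keeps the phenyl ring. Both formal charges are gone on the right, and C4 is a stereocentre there, drawn with one definite configuration.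

Conventions for the numbers below: what follows is electronic energy at B3LYP-D3(BJ)/def2-SVP in the gas phase wherever nothing else is named, with each barrier counted from the complex of the two partners. For the bonds, by bond order is meant the Wiberg bond order in the IAO basis, by charge the IAO charge.

Now along the path, watching C3-N6 and N2-C4: at 2% of the stretch of the path in which the bonds change the electronic energy at B3LYP-D3(BJ)/def2-SVP in the gas phase is 6.1 kcal/mol above the complex of the two partners, with C3-N6 at 2.39 Å (bond order 0.10), N2-C4 at 2.75 Å (0.04).

How high is the barrier? The calculation gives a 10.0 kcal/mol barrier in electronic energy above the complex of the two partners at B3LYP-D3(BJ)/def2-SVP in the gas phase. Next to it stands a 10.8 kcal/mol barrier in electronic energy above the complex of the two partners at ωB97M-V/def2-TZVP//B3LYP-D3(BJ)/def2-SVP in the gas phase.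

Where does the transition state lie? The transition state comes at 23% of the stretch of the path in which the bonds change.

Do C3-N6 and N2-C4 change together or one after the other? Along the path C3-N6 changes before N2-C4. The path runs in two stages through a single transition state, with no minimum between them. Per bond, C3-N6 reaches half of its change at 31% of the stretch of the path in which the bonds change, and N2-C4 reaches half of its change at 67% of that stretch.

Now C3-N6 and N2-C4 once more: at 49% of the stretch of the path in which the bonds change the electronic energy at B3LYP-D3(BJ)/def2-SVP in the gas phase is 4.4 kcal/mol below the complex of the two partners, with C3-N6 at 1.48 Å (bond order 0.93), N2-C4 at 2.41 Å (0.28). At 49% of that stretch the path is not yet at its end: the energy there lies 47.0 kcal/mol above the minimum at the product end of the path. The path has a reaction energy in electronic energy between the minima at the two ends of the path at B3LYP-D3(BJ)/def2-SVP in the gas phase that comes to -51.4 kcal/mol.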